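In `C[CH:2]([O:1]N)[CH2:6][NH2:7]>>C[CH:2]([NH2:7])[CH2:6][O:1]N` the bonds change in a ring of four reacting atoms at the saddle point: C2, O1, C6 and N7. This step is classed by the bonds that change in it: a carbon-nitrogen bond forms, a carbon-oxygen bond forms, a carbon-nitrogen bond breaks and a carbon-oxygen bond breaks; the other members are steps that start from one molecule, taken from two public data sets and computed anew, that share this pattern. In the steps of one class the same bonds change and the same ones share an atom; the members have at most 9 non-hydrogen atoms. The reactant is a neutral molecule built on a three-carbon chain. C2 is the middle carbon of that chain: it bears a methyl group, one hydrogen, O1 and C6. These four substituents are all different, and the drawing assigns C2 no configuration. O1 is bonded to C2 and to a terminal nitrogen that carries two hydrogens. C6 is the end carbon of the chain, a methylene carbon that bears N7, and N7 is the nitrogen of an amino group with two hydrogens of its own. C2-O1 breaks and C6-N7 breaks. C2-N7 forms and C6-O1 forms. The new C2-N7 bond gives C2 an amino group beside its methyl group and hydrogen, and the new C6-O1 bond gives the methylene carbon C6 the oxygen with its terminal nitrogen. The product is an isomer of the reactant and carries no formal charge. The two barriers are taken from the minimum at the reactant end of the path; one level serves throughout, B3LYP-D3(BJ)/def2-SVP in the gas phase, for geometries and harmonic frequencies too; in this class one molecule passes through the saddle point. At absolute zero the vibrations still hold energy, the zero-point energy; its change up to the saddle point corrects the electronic barrier. With zero-point energy the barrier of this step reads 82.0 kcal/mol, in electronic energy 85.5 kcal/mol: they differ by the correction, -3.5 kcal/mol. The class is counted over 104 steps: their median correction is -4.0 kcal/mol, and four in five of them fall between -4.6 kcal/mol and -2.8 kcal/mol; the step told here lies inside that range. On a further step of the class take 4.0 kcal/mol off the electronic barrier and keep a margin of 1.2 kcal/mol: that held in at least four of five counted steps. Applied here the rule yields 81.5 kcal/mol, the calculation 82.0 kcal/mol; that leaves 0.5 kcal/mol, which is inside the margin.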